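Question: for the step `Fc1ccc(/[CH:4]=[CH:2]\[CH2:7][O:5][C:3](C(F)(F)F)=[NH:8])cc1>>Fc1ccc([C@H:4]([NH:8][C:3](C(F)(F)F)=[O:5])[CH:2]=[CH2:7])cc1`, how high is the barrier, and how does the quoted number vary with the kind of energy and the level?

C3 carries the trifluoromethyl group and is bonded to O5 and N8, and N8 bears one hydrogen. O5 is bonded to the methylene carbon C7, C7 to C2, and C2 by a cis double bond to C4, which bears the fluorophenyl ring. Across the arrow, N8-C4 forms and O5-C7 breaks. C3-O5 rises to a double bond and N8-C3 drops to a single bond, while C7-C2 rises to a double bond and C2-C4 drops to a single bond.

As drawn, from left to right, this step is a [3,3]-sigmatropic rearrangement of an allylic imidate to an amide (the Overman type).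

At the saddle point the reacting atoms form a ring of six atoms in a chair.

The forecaster reasoned that exchanging a carbon-nitrogen double bond and a carbon-oxygen single bond for a carbon-oxygen double bond and a carbon-nitrogen single bond should strongly favour the amide. It expected the lost conjugation of the alkene with the ring to offset part of that gain, and it expected the terminal product alkene to do the same. The forecaster concluded that the amide gain should prevail and that the step would release energy. The forecaster reasoned that the trifluoromethyl group would make N8 less nucleophilic and C7 more willing to release oxygen. It expected the aryl group on C4 to stabilise positive character developing there, and it thought the cis alkene would add to the barrier.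

The level is ωB97M-V/def2-TZVP//B3LYP-D3(BJ)/def2-SVP in the gas phase and the energies are given in electronic energy, unless something else is named; a barrier is counted from the reactant at its lowest located minimum. The calculation gives a barrier of 38.4 kcal/mol in electronic energy above the reactant at its lowest located minimum at ωB97M-V/def2-TZVP//B3LYP-D3(BJ)/def2-SVP in the gas phase. The blind forecast of 28.0 kcal/mol for the barrier in electronic energy above the reactant at its lowest located minimum at ωB97M-V/def2-TZVP//B3LYP-D3(BJ)/def2-SVP in the gas phase was 10.4 kcal/mol too low.

The kinds of energy come next, beginning with the vibrational correction. Including it yields a barrier of 36.7 kcal/mol in electronic energy with zero-point energy above the reactant at its lowest located minimum at ωB97M-V/def2-TZVP//B3LYP-D3(BJ)/def2-SVP in the gas phase. Thermal terms then bring a barrier of 36.4 kcal/mol in enthalpy above the reactant at its lowest located minimum at ωB97M-V/def2-TZVP//B3LYP-D3(BJ)/def2-SVP in the gas phase. The next kind of energy appears as a barrier of 37.9 kcal/mol in free energy (harmonic, 1 atm) above the reactant at its lowest located minimum at ωB97M-V/def2-TZVP//B3LYP-D3(BJ)/def2-SVP in the gas phase. A different treatment of the soft vibrations gives a barrier of 37.4 kcal/mol in free energy (low modes after Grimme, 1 atm) above the reactant at its lowest located minimum at ωB97M-V/def2-TZVP//B3LYP-D3(BJ)/def2-SVP in the gas phase. The standard state of a free energy fixes the reference concentration of each dissolved species at which that free energy is quoted. With the standard state changed, the two free energies stand at a barrier of 37.9 kcal/mol in free energy (harmonic, 1 M) above the reactant at its lowest located minimum at ωB97M-V/def2-TZVP//B3LYP-D3(BJ)/def2-SVP in the gas phase and a barrier of 37.4 kcal/mol in free energy (low modes after Grimme, 1 M) above the reactant at its lowest located minimum at ωB97M-V/def2-TZVP//B3LYP-D3(BJ)/def2-SVP in the gas phase.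

What do other levels give on the same structures? Keeping the structures of the saddle point and of the minima on both sides as B3LYP-D3(BJ)/def2-SVP gave them, the barrier in electronic energy above the reactant at its lowest located minimum in the gas phase is 33.3 kcal/mol at B3LYP-D3(BJ)/def2-SVP, 37.5 kcal/mol at ωB97X-D/6-311+G(d,p), 39.0 kcal/mol at ωB97X-D/def2-TZVP and 38.4 kcal/mol at ωB97M-V/def2-TZVP. Taking the geometry's own level as the reference, in electronic energy in the gas phase, the change from B3LYP-D3(BJ)/def2-SVP to ωB97X-D/6-311+G(d,p)//B3LYP-D3(BJ)/def2-SVP raises the barrier, counted from the reactant at its lowest located minimum, by 4.2 kcal/mol. With the same reference, in electronic energy in the gas phase, the change from B3LYP-D3(BJ)/def2-SVP to ωB97X-D/def2-TZVP//B3LYP-D3(BJ)/def2-SVP raises the barrier, counted from the reactant at its lowest located minimum, by 5.7 kcal/mol.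

Now to where the step leads. The path ends with a reaction energy of -24.8 kcal/mol in electronic energy between the minima at the two ends of the path at ωB97M-V/def2-TZVP//B3LYP-D3(BJ)/def2-SVP in the gas phase. The geometry's own level has a reaction energy of -25.8 kcal/mol in electronic energy between the minima at the two ends of the path at B3LYP-D3(BJ)/def2-SVP in the gas phase. The step also shows a reaction energy of -15.3 kcal/mol in electronic energy between the separate, relaxed molecules of the two sides at ωB97M-V/def2-TZVP//B3LYP-D3(BJ)/def2-SVP in the gas phase. The blind forecast of -16.0 kcal/mol for the reaction energy in electronic energy between the separate, relaxed molecules of the two sides at ωB97M-V/def2-TZVP//B3LYP-D3(BJ)/def2-SVP in the gas phase was 0.7 kcal/mol too low, which counts as a hit.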